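Exam question: for the step `c1c(O)[c:9]([cH:5][cH:3]c1/C=C/C(OC)=O)O[C@@H]1O[C@H](CO)[C@@H](O)[C@H](O)[C@H]1O.F[C:2](F)F>>C1C(/C=C/C(OC)=O)=[CH:3][C@H:5]([C:9](C=1O)O[C@H]1[C@@H]([C@@H](O)[C@@H]([C@H](O1)CO)O)O)[C:2](F)(F)F`, how high is the barrier and how long is the forming C5-C2 bond at the transition state?

On seeing the structures, the forecaster thought that a strongly electrophilic and highly reactive radical was meeting an aromatic ring. In kind, the step is an addition of a small carbon radical to a carbon of a six-membered aromatic ring. In the substrate C5 carries hydrogen and stands next to C9, which bears the sugar ether oxygen. The bond C5-C2 forms, and in the drawn product C5 carries hydrogen and the trifluoromethyl group.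

The forecaster reasoned that the strong new bond should outweigh the lost aromatic stabilisation and make the step clearly exothermic. It reasoned that the transition state should therefore come early, with the ring only slightly distorted. The forecaster argued that the glycosyloxy oxygen on C9 should donate electron density into the ring and raise it at the ortho carbon C5. The hydroxyl group was thought to add further donation. The forecaster judged that the acrylate side chain should have only a slight effect on the barrier, since it would sit meta to C5 and would have no direct conjugation with the developing radical. The forecaster expected polar charge transfer from the ring to the radical to lower the barrier further. Weak binding of the radical to the sugar's hydroxyl groups could offset part of the intrinsic barrier too. The forecaster concluded that the electronic barrier should stay positive and that the forming C5-C2 bond should remain clearly stretched.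

Now the energies. Gas-phase electronic energy is meant, measured from the separate molecules. The origin of coordinates and energies is the neural network potential OrbMol v2. The step comes with a reaction energy of -22.7 kcal/mol, between the separate, relaxed molecules of both sides. It has a barrier of 2.8 kcal/mol; the blind forecast of 2.0 kcal/mol for the barrier lies 0.8 kcal/mol under the calculated value. The barrier rests on one initial conformer.

The ring bonds around C5 come next. They stand at C5-C9 at 1.38 Å at the start of the path and C3-C5 at 1.39 Å in the path's first minimum. Beside these stand C5-C9 at 1.41 Å at the transition state and C3-C5 at 1.41 Å in the transition structure. The third picture has C5-C9 at 1.50 Å at the end of the path and C3-C5 at 1.50 Å at the path's product end.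

The bond to the trifluoromethyl carbon stands at C5-C2 at 1.54 Å at the product end of the path. The length in question is C5-C2 at 2.20 Å at the transition state; the forecast of 2.35 Å for C5-C2 is 0.15 Å longer than the calculated value. The potential approximates ωB97M-V with def2-TZVPD. The energy of the separated reactants was raised by four tenths of a kcal/mol, a correction fitted to DFT on steps of this kind.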